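Student: What happens in this step, `C[C:9]([CH3:6])=[C:3](C)[N-:5][N+:2]#[C:8]c1ccoc1>>C[C:9](=[CH2:6])/[C:3](C)=[N:5]\[N:2]=[CH:8]\c1ccoc1`, and how high is the climb?

Tutor: Start with the two bonds on the drawing: H6-C8 forms and H6-C6 breaks. As drawn, from left to right, this step is a [1,6] shift of hydrogen from a methyl group, cis to the dipole on the far carbon of the vinyl group, to the nitrile carbon of an N-vinyl nitrile imine, giving an azine. This shift is one of two rival steps of this nitrile imine, and this calculation does not show it to beat the other, ring closure to a 4H-pyrazole.

Now read the structure. H6 sits on C6, a methyl carbon attached to C9, and C9 carries a second methyl group. C9 is double-bonded to C3, which bears a methyl group and N5. The chain runs on through N2 to C8, and C8 carries the furan ring. So the hydrogen travels from one end of this chain to the other. Meanwhile the bonds of the chain are redrawn: C6-C9 rises to a double bond, C9-C3 drops to a single bond, and C3-N5 rises to a double bond. N2-C8 is drawn triple on the left and double on the right.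

That leaves some open questions. What do the two bonds to H6 look like at the saddle point? How far has each come? What happens to the charges on the way?

Charges are IAO charges and bond orders are Wiberg bond orders in the IAO basis. The path opens with H6-C6 measuring 1.11 Å at the reactant end of the path and closes with H6-C8 measuring 1.10 Å at the product end of the path. The saddle point has 1.40 Å for H6-C8 and 1.33 Å for H6-C6 at the transition state. As for progress, H6-C6 stands at 46% of its change in bond order, and H6-C8 stands at 44% of its change in bond order. At the transition state, H6-C6 and H6-C8 are about equally far along, with a synchronicity of 0.98 at the transition state. This is a central transition state, and the path runs in one stage.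

What about the chain between the two carbons? The optimised structure has a bond order of 1.27 for C6-C9 at the transition state, a bond order of 1.45 for C9-C3 and a bond order of 1.30 for C3-N5.

Next, the migrating atom and its two carbons. In the calculation we meet H6 with a charge of 0.13 e at the reactant end of the path, and then H6 with a charge of 0.12 e at the transition state. The carbon it leaves shows C6 with a charge of -0.39 e at the reactant end of the path, and then C6 with a charge of -0.35 e at the transition state. The carbon it reaches shows C8 with a charge of -0.06 e at the reactant end of the path, and then C8 with a charge of -0.01 e at the transition state.

That brings us to your question about the climb, and to where the step ends. The setting, unless another is named: electronic energy, B3LYP-D3(BJ)/def2-SVP, the gas phase, with a barrier measured from the minimum at the reactant end of the path. The calculation gives a 19.2 kcal/mol barrier at B3LYP-D3(BJ)/def2-SVP in the gas phase, in electronic energy, above the minimum at the reactant end of the path. Over the full step, the computed result is a -24.5 kcal/mol reaction energy at B3LYP-D3(BJ)/def2-SVP in the gas phase, in electronic energy, between the minima at the two ends of the path.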